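`[H]/N=[C:9]1\C[C:12]1(C)[N:8]=[N+:1]=[C-:13]C>>[H]/N=[C:9]1\C[C:12](C)=[N:8][N:1]=[C:13]1C` and `[H]/N=C(/C)[CH2:10][C-:3]=[NH2+:7]>>[H]/N=C(C)\[CH:10]=[CH:3]/[NH2:7]` are the first reaction and the second reaction of this comparison.

The first reaction starts from `[H]/N=[C:9]1\C[C:12]1(C)[N:8]=[N+:1]=[C-:13]C`, a single molecule built on a three-membered carbon ring. The ring consists of C9, an unlabelled methylene carbon and C12. C9 carries an exocyclic imine group whose nitrogen holds one hydrogen. C12 carries a methyl group and the nitrogen N8. From N8 a chain of cumulated double bonds runs outward. N8 is doubly bonded to N1, which is drawn with a positive formal charge. N1 is doubly bonded to C13, which is drawn with a negative formal charge and holds a methyl group of its own. One bond forms and one breaks. C13-C9 forms between the charged terminal carbon and the imine-bearing ring carbon. C9-C12 breaks, and the small ring opens. C12-N8 rises to a double bond, and N1-N8 drops to a single bond. The link between N1 and C13 is drawn double on both sides of the arrow. The reacting atoms C13, N1, N8, C12 and C9 form a ring of five at the saddle point. The product `[H]/N=[C:9]1\C[C:12](C)=[N:8][N:1]=[C:13]1C` holds a six-membered ring made of C9, the methylene carbon, C12, N8, N1 and C13. Neither formal charge remains. Two carbon-nitrogen double bonds in the ring flank a nitrogen-nitrogen single bond, the exocyclic imine on C9 is untouched, and C12 and C13 each keep a methyl group. Every hydrogen stays on the atom that held it at the start: one on the imine nitrogen, two on the methylene carbon, three on each methyl group. The level is ωB97M-V/def2-TZVP on geometries from B3LYP-D3(BJ)/def2-SVP in the gas phase throughout; each barrier is counted from the minimum at the reactant end of the path. Zero-point and thermal terms come from a frequency calculation at B3LYP-D3(BJ)/def2-SVP, at 298.15 K. The barrier of the first reaction, kind by kind, in kcal/mol: 27.3 (electronic energy), 26.1 (with zero-point energy), 25.5 (enthalpy), 27.8 (free energy, harmonic, 1 atm), 27.0 (free energy, low modes after Grimme, 1 M).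

The second reaction starts from `[H]/N=C(/C)[CH2:10][C-:3]=[NH2+:7]`, an open chain of carbon and nitrogen atoms. At one end stands an imine carbon with a methyl group and a nitrogen that holds one hydrogen. The imine carbon is bonded to C10, a methylene carbon whose two hydrogens include H10. C10 is bonded to C3, which is drawn with a negative formal charge and bears no hydrogen. C3 is doubly bonded to N7, which holds two hydrogens and is drawn with a positive formal charge. H10 moves from C10 to the neighbouring C3: C10-H10 breaks and C3-H10 forms. C10-C3 rises to a double bond, and N7-C3 drops to a single bond. C10, H10 and C3 form a ring of three at the saddle point, and the bond from C3 to N7 lies outside it. The product `[H]/N=C(C)\[CH:10]=[CH:3]/[NH2:7]` is a neutral chain in which the imine group, the new carbon-carbon double bond and an amino group on C3 stand in a row. C10 and C3 now hold one hydrogen each, N7 holds two, the methyl group three and the imine nitrogen one. The barrier of the second reaction, kind by kind, in kcal/mol: 30.4 (electronic energy), 27.8 (with zero-point energy), 27.7 (enthalpy), 27.9 (free energy, harmonic, 1 atm), 27.9 (free energy, low modes after Grimme, 1 M). Moving the standard state from 1 atm to 1 M leaves both free-energy barriers as they are: in each reaction one species goes in and one saddle point comes out. Apart from the standard state, the last step moves the first reaction's barrier by -0.8 and the second's by 0.0 kcal/mol: the low modes' treatment after Grimme.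

Side by side, the drawings share several features. Each reactant is one molecule, and each product is one molecule with the same atoms. Each reactant holds an imine group with one hydrogen on nitrogen, and in each this group appears again in the product with its atoms bonded as at the start. Each reactant is drawn with a positive nitrogen doubly bonded to a negative carbon, and each product is drawn free of formal charges. In each case the carbon drawn with the negative charge receives the new bond. The drawings also part in several respects. The first reaction begins with a three-membered ring and ends with a six-membered ring, whereas the second reaction begins and ends with an open chain. The first reaction rewires the skeleton of carbon and nitrogen atoms and leaves every hydrogen in place. The second reaction leaves the skeleton connected as it was and moves one hydrogen to the neighbouring carbon. The charged unit of the first reaction contains two nitrogens, that of the second reaction one. Sorted by the atoms at the ends of the changing bonds, one or more of the bonds that form or break in the second reaction end at a hydrogen atom, in the first reaction none does; both start from one molecule and end as one. With a carbon-carbon exchange on one side and a hydrogen shift on the other, zero-point energy shifts the second reaction's barrier by -2.6 and the first reaction's by -1.2 kcal/mol; 1.4 kcal/mol lies between the two steps, and the lower one is the second reaction's. Counting the bonds to hydrogen off the drawings gives nine for the ring-bearing reactant and eight for the open chain, and in the calculation the first reaction has nine modes above 2,500 cm-1 in the reactant and nine at the saddle point; the second has eight and seven; in both the first count equals the number of bonds to hydrogen atoms. Beside the hydrogen shift, in which C10-H10 breaks, the modes above 2,500 cm-1 move the first reaction's barrier by 0.0 and the second's by -3.9 kcal/mol: the second reaction's part is the lower by 3.9 kcal/mol; all other modes together move the first's by -1.2 and the second's by +1.3 kcal/mol. As in 79 of 100 pairs of this kind, the reaction with a hydrogen among the atoms whose bonds form or break has the lower zero-point step. The modes above 2,500 cm-1 are the stretches of the bonds to hydrogen; in the second reaction the hydrogen whose bond breaks has no such stretch at the saddle point, and that stretch's zero-point energy comes off the barrier. Ring-forming rearrangements of one molecule offer a yardstick: -1.2 kcal/mol is the first reaction's zero-point step; the 206 reactions from one molecule with no hydrogen among the atoms whose bonds form or break, whose changing bonds close a ring of five, have a median of -2.5, with the first tenth at -4.4 and the last at -0.4 kcal/mol: it lies between the two tenths. Hydrogen shifts from carbon to carbon offer another: among the 830 reactions from one molecule, where a hydrogen goes from carbon to carbon, the zero-point step has a median of -3.7 and its first and last tenth at -5.2 and -2.7 kcal/mol: the second reaction's, -2.6 kcal/mol, lies above the last. Placing the ring expansion beside the hydrogen shift at the two ends of the sequence, the second reaction's barrier is the higher by 3.1 kcal/mol in electronic energy; in free energy (low modes after Grimme, 1 M) no more than 1.0 kcal/mol lies between the two.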